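What barrier does the calculation give for the step `CCS[B:9](SCC)[CH:6]1[CH:4]=[CH:5][CH:3]=[CH:1]1>>CCS[B:9](SCC)[CH:4]1[CH:6]=[CH:1][CH:3]=[CH:5]1`, and what is to be allowed for on a next step of its class? B9-C4 forms and B9-C6 breaks: these are the two bonds to be made and broken. As drawn, from left to right, this step is a [1,5]-sigmatropic shift of a boryl group around a cyclopentadiene ring. The molecules on the two sides of this step are the same, though atoms have changed places: the step is degenerate. The reactant has a ring of five carbon atoms, with C4 and C1 as the two ring neighbours of C6. C6 is the one saturated ring carbon and bears a hydrogen and the boron atom B9. B9 is bonded to three atoms: C6 and two sulfur atoms, each sulfur carrying an ethyl group. The other four ring carbons each bear one hydrogen and make up the diene, with the double bonds C4-C5 and C3-C1 joined through the single bond C5-C3. C4, the atom that receives boron, is a ring neighbour of C6 and an end of the diene. In the product, C4 is the saturated ring carbon, bearing a hydrogen and B9, and C6 bears a hydrogen alone. C4-C5 and C3-C1 drop to single bonds; C6-C1 and C5-C3 rise to double bonds. Electronic energies in the gas phase, barriers from the reactant at its lowest located minimum; both levels on geometries from B3LYP-D3(BJ)/def2-SVP. This step's barrier is 13.9 kcal/mol at M06-2X/def2-TZVP and 16.0 kcal/mol at ωB97M-V/def2-TZVP: it moves by +2.1 kcal/mol. The moves of 92 steps computed alike in its class have the median +0.9 kcal/mol; eight of ten moves range from +0.1 kcal/mol to +1.4 kcal/mol: this step lies over the upper end of that span. With the median of the class added, the barrier at M06-2X/def2-TZVP met the one at ωB97M-V/def2-TZVP within 0.8 kcal/mol in eight of ten or more of the counted steps; the same sum and allowance serve for a next step computed alike. With no median added, this step's two barriers, 13.9 kcal/mol and 16.0 kcal/mol, are 2.1 kcal/mol apart; the sum with the median is 14.8 kcal/mol, 1.2 kcal/mol the distance left: outside the allowance. The 92 steps counted do not include this step.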